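`CCOc1cc[n:3]cc1.C[CH:8](C)[Br:9]`

Note to self on this step. The ring has six atoms, five carbons and N3. N3 is flanked by two ring carbons that each carry only hydrogen, and the ethoxy group sits on the ring carbon opposite N3. On the other partner, C8 carries two methyl groups, one hydrogen and Br9. The reaction as drawn is `CCOc1cc[n:3]cc1.C[CH:8](C)[Br:9]>>CCOc1cc[n+:3]([CH:8](C)C)cc1.[Br-:9]`. The step drawn here, read from left to right, is a Menshutkin-type alkylation of an azine at nitrogen by an alkyl halide. Two bonds are at stake: N3-C8 forms and C8-Br9 breaks. The left side is neutral overall, and the right side shows a cation and a bromide anion.

What should the structures alone lead one to think? The forecaster reasoned that the ethoxy group would make N3 a stronger nucleophile and lower the barrier. The two methyl groups on C8 should raise that barrier somewhat, and bromide should leave readily. On the sequence, the forecaster reasoned that C8 would turn carbocation-like, so C8-Br9 should stretch ahead of N3-C8. The forecaster argued that making charged products from neutral partners would need much progress before the energy turned over, so it expected a late transition state. The forecaster assumed one transition state with no hidden intermediate, and it expected a path in a single stage.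

Now the path, from the reactant end. Energies are given in electronic energy at B3LYP-D3(BJ)/ma-def2-SVP (with p functions on hydrogen) in a conductor-like polarizable continuum model of acetonitrile, unless something else is named, and a barrier is counted from the complex of the two partners; the geometries were optimised in that medium too. The bond orders are of Wiberg's kind, in the IAO basis. Tracking N3, C8 and Br9, at 4% of the stretch of the path in which the bonds change the electronic energy at B3LYP-D3(BJ)/ma-def2-SVP (with p functions on hydrogen) in a conductor-like polarizable continuum model of acetonitrile is 6.6 kcal/mol above the complex of the two partners, with N3-C8 at 2.77 Å (bond order 0.03), C8-Br9 at 2.22 Å (0.79).

Where does the transition state lie? The transition state lies at 40% of the stretch of the path in which the bonds change. The blind forecast that the transition state would be late does not hold: judged by how far the bond changes have come at the transition state, 38% on average (under 40% early, over 60% late), the transition state is early; the per cent of the stretch says where it lies on the way, which is another measure.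

And do N3-C8 and C8-Br9 change together or one after the other? C8-Br9 is half changed at 36% of the stretch of the path in which the bonds change, and N3-C8 is half changed at 63% of that stretch. At the transition state, C8-Br9 is further along than N3-C8. Concerning the sequence, the blind forecast that C8-Br9 would change before N3-C8 along the path holds: along the path C8-Br9 changes before N3-C8. As to the shape of the path, the forecast that the path would run in one stage holds: the path runs in one stage.

How high is the transition state? The calculation's answer is a barrier of 18.9 kcal/mol in electronic energy above the complex of the two partners at ωB97M-V/def2-TZVP//B3LYP-D3(BJ)/ma-def2-SVP (with p functions on hydrogen) in a conductor-like polarizable continuum model of acetonitrile. Beside it stands a barrier of 13.6 kcal/mol in electronic energy above the complex of the two partners at B3LYP-D3(BJ)/ma-def2-SVP (with p functions on hydrogen) in a conductor-like polarizable continuum model of acetonitrile. The blind forecast of 22.0 kcal/mol for the barrier in electronic energy above the complex of the two partners at B3LYP-D3(BJ)/ma-def2-SVP (with p functions on hydrogen) in a conductor-like polarizable continuum model of acetonitrile was 8.4 kcal/mol too high.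

Then N3, C8 and Br9 once more: at 98% of the stretch of the path in which the bonds change the electronic energy at B3LYP-D3(BJ)/ma-def2-SVP (with p functions on hydrogen) in a conductor-like polarizable continuum model of acetonitrile is 11.8 kcal/mol below the complex of the two partners, with N3-C8 at 1.68 Å (bond order 0.82), C8-Br9 at 3.22 Å (0.02). The point at 98% of that stretch is not the path's end: its energy stands 16.4 kcal/mol above the minimum at the product end of the path. The calculation gives a -28.2 kcal/mol reaction energy in electronic energy between the minima at the two ends of the path at B3LYP-D3(BJ)/ma-def2-SVP (with p functions on hydrogen) in a conductor-like polarizable continuum model of acetonitrile.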